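In `[CH:5]#[N+:8][NH-:4]`, C5 carries one hydrogen and is triply bonded to N8, which bears the formal plus charge. N8 carries no hydrogen and stands in the middle of a chain of three atoms. At the other end of that chain sits N4, with one hydrogen of its own and the formal minus charge. In `C[C:3]#[C:6]C1OCCO1`, C3 and C6 are the two carbons of the triple bond, and neither carries a hydrogen. C3 carries a methyl group. C6 carries a saturated ring through one of that ring's carbons. That ring has five atoms, two of them oxygen, and the attached carbon stands between the two oxygens.

Side by side, the reaction as drawn is `[CH:5]#[N+:8][NH-:4].C[C:3]#[C:6]C1OCCO1>>C[c:3]1[cH:5][n:8][nH:4][c:6]1C1OCCO1`.

The step drawn here, read from left to right, is a 1,3-dipolar cycloaddition of a nitrile imine to an alkyne.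

C5 and N4 are the two ends of the chain, and C3 and C6 are the two ends of the triple bond, so each end of the one molecule meets an end of the other. Read from the labels, two bonds form: C5-C3 and N4-C6. The product `C[c:3]1[cH:5][n:8][nH:4][c:6]1C1OCCO1` holds a new ring of five atoms, and C3, C5, N8, N4 and C6 are its members. N4 keeps its hydrogen and C5 keeps its own. The methyl group stays on C3, and the saturated ring stays on C6.

Numbers come in from here. The level is B3LYP-D3(BJ)/def2-SVP in the gas phase, the energies are given in electronic energy and a barrier is counted from the complex of the two partners, unless something else is named. Bond orders are Wiberg bond orders in the IAO basis and charges are IAO charges. Along the path the bonds change in one stage.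

Where along the path does the transition state lie? The transition state lies at 23% of the stretch of the path in which the bonds change. The atoms to look at there are C5 and C3 on one side, N4 and C6 on the other. 23% into the stretch of the path in which the bonds change, the electronic energy at B3LYP-D3(BJ)/def2-SVP in the gas phase stands at 15.4 kcal/mol above the complex of the two partners; C5-C3 is 2.38 Å long (bond order 0.23), N4-C6 is 2.33 Å long (0.21).

How high is the barrier? The calculation arrives at a barrier that comes to 15.4 kcal/mol above the complex of the two partners, in electronic energy at B3LYP-D3(BJ)/def2-SVP in the gas phase. Beside it stands a barrier that comes to 15.2 kcal/mol above the complex of the two partners, in electronic energy at ωB97M-V/def2-TZVP//B3LYP-D3(BJ)/def2-SVP in the gas phase.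

How far have the bond changes come at the transition state? Judged by how far the bond changes have come at the transition state, 17% on average (under 40% early, over 60% late), the transition state is early; the per cent of the stretch says where it lies on the way, which is another measure.

And what do C5-C3 and N4-C6 look like where the stretch closes? 100% into the stretch of the path in which the bonds change, the electronic energy at B3LYP-D3(BJ)/def2-SVP in the gas phase stands at 81.9 kcal/mol below the complex of the two partners; C5-C3 is 1.45 Å long (bond order 1.26), N4-C6 is 1.42 Å long (1.19). From the point at 100% of that stretch the energy has 18.8 kcal/mol yet to fall to the minimum at the product end of the path. The step as drawn has a reaction energy of -100.7 kcal/mol between the minima at the two ends of the path, in electronic energy at B3LYP-D3(BJ)/def2-SVP in the gas phase.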